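What does this step do to its atoms, and how far does its barrier depend on the kind of calculation behind it?

Start with the groups at the reacting atoms, as drawn: `COC(=O)c1ccc([C:2]#[N+:9][N-:1][C:7](C)=[O:6])cc1>>COC(=O)c1ccc(-[c:2]2[n:9][n:1][c:7](C)[o:6]2)cc1`. C2 carries a benzene ring, and the para position of that ring holds a methyl ester group. C7 carries a methyl group and is double-bonded to O6, so C7 and O6 make up the carbonyl of an acetyl group, and that acetyl group is attached to N1. As drawn, from left to right, this step is a ring closure of an N-acyl nitrile imine to a 1,3,4-oxadiazole.

Now read the reactant along its open chain of five atoms: C2, N9, N1, C7, O6. C2 is triple-bonded to N9, N9 bears a formal positive charge, and N1, next to it, bears a formal negative charge. N1 is singly bonded to C7. The two ends of the chain are C2 and O6, and these are the atoms that must join. The one new bond is C2-O6, and no bond breaks outright. Three bonds change order. Written with alternating single and double bonds in the new ring, C2-N9 drops from a triple to a double bond, C7-O6 drops to a single bond, and N1-C7 rises to a double bond. The product holds a five-membered ring in which O6 is bonded to both C2 and C7, and neither formal charge remains. C2 still bears the benzene ring with its ester group, C7 still bears the methyl group, and N9 and N1 bear no substituent.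

Gas phase, electronic energies, barriers from the reactant at its lowest located minimum; the geometries come from B3LYP-D3(BJ)/def2-SVP. Between B3LYP/def2-SVP and B3LYP-D3(BJ)/def2-SVP this step's barrier moves by -1.1 kcal/mol: from 7.1 kcal/mol to 6.0 kcal/mol. The 44 steps of its class computed alike show -1.2 kcal/mol in the median for that change, eight of ten between -1.3 kcal/mol and -0.9 kcal/mol: this step lies inside that span. For a next step of this class computed alike: add the class's median to the barrier at B3LYP/def2-SVP and allow for 0.3 kcal/mol: so near the sum came to the barrier at B3LYP-D3(BJ)/def2-SVP in eight of ten or more of these steps. For this step too the sum came within the allowance: 5.9 kcal/mol, 0.1 kcal/mol from its barrier at B3LYP-D3(BJ)/def2-SVP.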